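What sits on the reacting atoms? In `N/[C:2](=[N:5]/[H])[CH3:9]` the carbon C2 carries an amino group, the methyl carbon C9 and a double bond to N5, and N5 carries H5. In `C[C:3](C)=[NH:6]` the carbon C3 carries two methyl groups and a double bond to N6, which has a hydrogen of its own. The products are `C[C:3](C)([NH2:6])[CH3:9]` and `N[C:2]#[N:5]`. Setting the two sides next to each other gives the list of changes. C9-C3 forms and N6-H5 forms. C9-C2 breaks and N5-H5 breaks. In the product C2 is joined to N5 by a triple bond, and C3 has four single bonds. The six reacting atoms make up the ring of the transition state.

What would one say without any number? The forecaster reasoned that a methyl carbon handed from one carbon to another should be bound weakly to both at the saddle point. It thought that carbon is a poor bridging atom, so the barrier should be very large. The forecaster argued that C3 has two methyl groups on it, so the forming bond should stay long. It expected the breaking bond to be stretched past the middle of its change, and it expected the forming bond to be the longer of the two. The forecaster concluded that C9-C2 would be further along than C9-C3.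

The RGD1 data set reports no path followed from this saddle point at a DFT level; it assigned the saddle point to this reaction with a trained classifier. The saddle point and the energies are the set's: electronic energies at B3LYP-D3/TZVP in the gas phase, each side as the set optimised it, each molecule on its own. Ours, at B3LYP-D3(BJ)/def2-SVP on the set's geometries, are the bond orders (Wiberg, IAO basis) and the IAO charges.

How long are the four bonds in the ring? The optimised saddle point has lengths of 2.47 Å for C9-C3 and 1.06 Å for N6-H5 and 2.22 Å for C9-C2 and 1.65 Å for N5-H5 at the transition state. For the new carbon-carbon contact, the forecast of 2.22 Å for C9-C3 came out 0.25 Å too short. On the bond that the methyl group gives up: the forecast of 2.12 Å for C9-C2 came out 0.10 Å too short, which counts as a hit.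

A length alone does not say how far a bond has changed, and bond orders are needed for that. The methyl carbon is held by C9-C3 with a bond order of 0.31 and C9-C2 with a bond order of 0.36. The forecast that C9-C2 would be further along than C9-C3 at the transition state holds: C9-C2 is further along than C9-C3 at the transition state; by the shares of their change, 64% for C9-C2 and 32% for C9-C3.

What about the hydrogen? Here N6-H5 has made 78% of its change in bond order, and N5-H5 has made 82% of its change in bond order. Set beside the new carbon-carbon bond, at the transition state, N6-H5 is further along than C9-C3. Where does that place the saddle point as a whole? On average the four forming and breaking bonds stand at 64% of their change in bond order at the transition state, and this is a late transition state.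

How high is it? The calculation finds a barrier above the separate reactants that comes to 69.9 kcal/mol. The blind forecast of 58.0 kcal/mol for the barrier came out 11.9 kcal/mol too low. How do the two sides compare? The set's energies give a reaction energy that comes to 4.7 kcal/mol. For the way back there is a reverse barrier above the separate products that comes to 65.1 kcal/mol.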